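What sits on the reacting atoms? The step as drawn is `COc1ccc([C:4]#[N+:7][N-:8]C)cc1.Cl[C:3]#[CH:5]>>COc1ccc(-[c:4]2[n:7][n:8](C)[c:3](Cl)[cH:5]2)cc1`. C4 carries the para-methoxyphenyl group and N8 carries a methyl group. N7 stands between them with a formal positive charge, and N8 bears a formal negative one. On the other partner, C3 carries the chlorine and C5 a hydrogen. Two bonds must form, C4-C5 and N8-C3, and they close a ring of five atoms. As drawn, from left to right, this step is a 1,3-dipolar cycloaddition of a nitrile imine to an alkyne.

What can be guessed from this alone? The forecaster reasoned that the dipole should be reactive, with a small gap between its frontier orbitals. The para-methoxy group should push electron density into it and raise its filled frontier orbital. The chlorine should lower the empty orbital of the alkyne somewhat. The forecaster expected a low barrier from the encounter complex. The forecaster argued that two pi bonds would be traded for two new bonds. The product would gain an aromatic ring and the high-energy dipole would be consumed. The reaction energy should therefore be very large and negative.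

A barrier means nothing until its terms are fixed, so what are they? Barriers are counted from the complex of the two partners; unless something else is named they are given in electronic energy, in the gas phase, at ωB97M-V/def2-TZVP//B3LYP-D3(BJ)/def2-SVP. How high is the saddle point on those terms? The calculation gives a barrier in electronic energy above the complex of the two partners at ωB97M-V/def2-TZVP//B3LYP-D3(BJ)/def2-SVP in the gas phase that comes to 9.4 kcal/mol. For the barrier itself, the blind forecast of 10.0 kcal/mol for the barrier in electronic energy above the complex of the two partners at ωB97M-V/def2-TZVP//B3LYP-D3(BJ)/def2-SVP in the gas phase lies 0.6 kcal/mol over the calculated value and counts as a hit.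

Is that the only honest number for this saddle point? Next in line stands a barrier in electronic energy with zero-point energy above the complex of the two partners at ωB97M-V/def2-TZVP//B3LYP-D3(BJ)/def2-SVP in the gas phase that comes to 9.5 kcal/mol. The next quantity is the barrier once the zero-point and thermal energy of the molecules and the pressure-volume work are included. That quantity appears here as a barrier in enthalpy above the complex of the two partners at ωB97M-V/def2-TZVP//B3LYP-D3(BJ)/def2-SVP in the gas phase that comes to 8.6 kcal/mol. What of free energy? The harmonic treatment arrives at a barrier in free energy (harmonic, 1 atm) above the complex of the two partners at ωB97M-V/def2-TZVP//B3LYP-D3(BJ)/def2-SVP in the gas phase that comes to 12.8 kcal/mol. Does the handling of the low modes matter? Here we have a barrier in free energy (low modes after Grimme, 1 atm) above the complex of the two partners at ωB97M-V/def2-TZVP//B3LYP-D3(BJ)/def2-SVP in the gas phase that comes to 11.2 kcal/mol. And the standard state? The harmonic figure becomes a barrier in free energy (harmonic, 1 M) above the complex of the two partners at ωB97M-V/def2-TZVP//B3LYP-D3(BJ)/def2-SVP in the gas phase that comes to 12.8 kcal/mol. With the low modes treated after Grimme, the entry is a barrier in free energy (low modes after Grimme, 1 M) above the complex of the two partners at ωB97M-V/def2-TZVP//B3LYP-D3(BJ)/def2-SVP in the gas phase that comes to 11.2 kcal/mol.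

How much hangs on the method? Keeping the structures of the saddle point and of the minima on both sides as B3LYP-D3(BJ)/def2-SVP gave them, the barrier in electronic energy above the complex of the two partners in the gas phase is 7.2 kcal/mol at B3LYP-D3(BJ)/def2-SVP, 6.0 kcal/mol at B3LYP-D3(BJ)/6-31G(d), 9.8 kcal/mol at ωB97X-D/6-311+G(d,p), 9.4 kcal/mol at ωB97X-D/def2-SVP and 9.4 kcal/mol at ωB97M-V/def2-TZVP. What does the basis set alone do within the same functional? Going from B3LYP-D3(BJ)/def2-SVP to B3LYP-D3(BJ)/6-31G(d)//B3LYP-D3(BJ)/def2-SVP, in electronic energy in the gas phase, lowers the barrier, counted from the complex of the two partners, by 1.2 kcal/mol. And a change of functional on the same basis? Going from B3LYP-D3(BJ)/def2-SVP to ωB97X-D/def2-SVP//B3LYP-D3(BJ)/def2-SVP, in electronic energy in the gas phase, raises the barrier, counted from the complex of the two partners, by 2.2 kcal/mol. One pairing remains. Going from B3LYP-D3(BJ)/def2-SVP to ωB97X-D/6-311+G(d,p)//B3LYP-D3(BJ)/def2-SVP, in electronic energy in the gas phase, raises the barrier, counted from the complex of the two partners, by 2.6 kcal/mol.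

Where does the step lead? The calculation reports a -113.1 kcal/mol reaction energy in electronic energy between the minima at the two ends of the path at B3LYP-D3(BJ)/def2-SVP in the gas phase. It also reports a -116.1 kcal/mol reaction energy in electronic energy between the minima at the two ends of the path at ωB97M-V/def2-TZVP//B3LYP-D3(BJ)/def2-SVP in the gas phase. The blind forecast of -78.0 kcal/mol for the reaction energy in electronic energy between the minima at the two ends of the path at ωB97M-V/def2-TZVP//B3LYP-D3(BJ)/def2-SVP in the gas phase lies 38.1 kcal/mol over the calculated value.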